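In the reaction as drawn, `C[C:4](C)=[S+:1][O-:5].COC(=O)[C:3](SC)=[CH2:7]>>COC(=O)[C@:3]1(SC)[C:4](C)(C)[S:1][O:5][CH2:7]1`, two methyl groups sit on C4, while C3 bears a methoxycarbonyl group and a methylthio group and its partner C7 is a methylene end. As drawn, from left to right, this step is a 1,3-dipolar cycloaddition of a sulfine (a thiocarbonyl oxide) to an alkene. The sulfine `C[C:4](C)=[S+:1][O-:5]` is a chain of three atoms, C4, S1 and O5: C4 is joined to S1 by a double bond, S1 carries a formal positive charge, and O5, bound to S1 by a single bond, carries a formal negative charge. The alkene `[CH2:7]=[C:3](SC)C(=O)OC` brings the double bond between C3 and C7. The product `COC(=O)[C@@:3]1(SC)[CH2:7][O:5][S:1][C:4]1(C)C` is one neutral molecule with a five-membered ring of C3, C4, S1, O5 and C7. Two bonds are new on the product side: C4-C3 forms between the carbon of the sulfine and the substituted alkene carbon, and O5-C7 forms between the oxygen of the sulfine and the methylene end. C4-S1 drops to a single bond, and C3-C7 drops to a single bond. No bond is gone outright as drawn, and the formal charges on S1 and O5 are absent from the product. C3 is a stereocentre in the product, drawn with one configuration. The transition state is exo, with the methoxycarbonyl group as reference group, and s-trans at the carbonyl group on C3. Energies, geometries and harmonic frequencies alike come from B3LYP-D3(BJ)/def2-SVP, gas phase; in this class two molecules become one; the two reaction energies told here are taken between the separate, relaxed molecules of the two sides, as the product side's energy less the reactant side's. For this step the calculation gives a reaction energy of -34.2 kcal/mol in electronic energy and of -29.7 kcal/mol with zero-point energy: its correction is +4.5 kcal/mol. Joining two molecules into one turns part of their free motion into vibrations; each vibration holds zero-point energy even at absolute zero, and the product side carries more of that energy. Class aside, over 22,029 computed steps in which two molecules become one, none larger than 28 non-hydrogen atoms, the corrections have their median at +4.5 kcal/mol; +3.4 kcal/mol to +5.6 kcal/mol holds four in five; so a step of no known class is estimated by its electronic reaction energy plus 4.5 kcal/mol, with 1.1 kcal/mol as the margin. That count is mostly of cycloadditions, though, and a whole class of any kind can lie outside its margin. Set apart as this class, 512 counted steps show a median correction of +4.7 kcal/mol, with +4.3 kcal/mol to +5.1 kcal/mol for four in five; the step told here stands inside that range. The class's rule gives a further step's reaction energy with zero-point energy as its electronic reaction energy plus 4.7 kcal/mol, give or take 0.4 kcal/mol, that range's farthest reach from its median; such a margin covers the correction alone and says nothing of how accurate either reaction energy is. For this step the coarser estimate, -29.7 kcal/mol, meets the computed value to the tenth. By the class's rule the estimate is -34.2 kcal/mol plus 4.7 kcal/mol, or -29.5 kcal/mol: a gap of 0.2 kcal/mol to the computed -29.7 kcal/mol, inside that rule's margin of 0.4 kcal/mol; of the two the rule by the count of molecules lands nearer. The def2-SVP basis is too small for the bonds of oxidised sulfur. On the same geometries the more reliable ωB97M-V/def2-TZVP gives this step an electronic reaction energy of -26.2 kcal/mol.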